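`CC(C)/[CH:1]=[S+:6]/[O-:4].FC(F)(F)C(F)(F)[CH:3]=[CH2:8]`

C1 of the sulfine carries an isopropyl group and one hydrogen and is doubly bonded to S6, which bears O4. S6 has a formal positive charge and O4 a formal negative one. On the alkene, C3 carries a perfluoroethyl group and C8 is the methylene end. The step as drawn is `CC(C)/[CH:1]=[S+:6]/[O-:4].FC(F)(F)C(F)(F)[CH:3]=[CH2:8]>>CC(C)[C@H:1]1[S:6][O:4][C@@H:3](C(F)(F)C(F)(F)F)[CH2:8]1`. The step drawn here, read from left to right, is a 1,3-dipolar cycloaddition of a sulfine (a thiocarbonyl oxide) to an alkene. Two bonds form, C1-C8 and O4-C3, and they close a five-membered ring in which S6 and O4 are joined. C1-S6 drops to a single bond, and C8-C3 drops to a single bond.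

From these structures the forecaster reasoned that the perfluoroethyl group would make the alkene strongly electron-poor. It reasoned that the alkyl substituent would raise the donor ability of the sulfine. A good interaction with the dipole as donor should then keep the barrier down. The forecaster thought that weak polarization of the sulfine and uneven progress of the two new bonds would keep the barrier above that of the most reactive partners. The forecaster reasoned that two pi bonds would give way to two sigma bonds. One of those pi bonds should be a weak carbon-sulfur pi bond. The forecaster expected the charge separation of the sulfine to be relieved. The step should therefore run clearly downhill.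

The level is ωB97M-V/def2-TZVP//B3LYP-D3(BJ)/def2-SVP in the gas phase and the energies are given in electronic energy, unless something else is named; a barrier is counted from the separated molecules. The transition state is endo, and its reacting atoms form a ring of five atoms. The calculation gives a 20.7 kcal/mol barrier in electronic energy above the separated molecules at ωB97M-V/def2-TZVP//B3LYP-D3(BJ)/def2-SVP in the gas phase for this saddle point. The blind forecast of 18.0 kcal/mol for the barrier in electronic energy above the separated molecules at ωB97M-V/def2-TZVP//B3LYP-D3(BJ)/def2-SVP in the gas phase came out 2.7 kcal/mol too low.

With zero-point energy included, the step shows a 22.2 kcal/mol barrier in electronic energy with zero-point energy above the separated molecules at ωB97M-V/def2-TZVP//B3LYP-D3(BJ)/def2-SVP in the gas phase. The enthalpy of activation is the enthalpy difference between the saddle point and the separated molecules, which takes in the zero-point energy, the thermal energy and the pressure-volume term. For this quantity the calculation arrives at a 21.5 kcal/mol barrier in enthalpy above the separated molecules at ωB97M-V/def2-TZVP//B3LYP-D3(BJ)/def2-SVP in the gas phase. The harmonic treatment of the free energy yields a 35.8 kcal/mol barrier in free energy (harmonic, 1 atm) above the separated molecules at ωB97M-V/def2-TZVP//B3LYP-D3(BJ)/def2-SVP in the gas phase. A separate treatment of the low modes leads to a 36.7 kcal/mol barrier in free energy (low modes after Grimme, 1 atm) above the separated molecules at ωB97M-V/def2-TZVP//B3LYP-D3(BJ)/def2-SVP in the gas phase. The standard state is the remaining choice, and the harmonic treatment then yields a 33.9 kcal/mol barrier in free energy (harmonic, 1 M) above the separated molecules at ωB97M-V/def2-TZVP//B3LYP-D3(BJ)/def2-SVP in the gas phase. The same standard state with the low-mode treatment brings a 34.8 kcal/mol barrier in free energy (low modes after Grimme, 1 M) above the separated molecules at ωB97M-V/def2-TZVP//B3LYP-D3(BJ)/def2-SVP in the gas phase.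

The step ends in the ring. It has a -35.9 kcal/mol reaction energy in electronic energy between the separate, relaxed molecules of the two sides at ωB97M-V/def2-TZVP//B3LYP-D3(BJ)/def2-SVP in the gas phase. The blind forecast of -29.0 kcal/mol for the reaction energy in electronic energy between the separate, relaxed molecules of the two sides at ωB97M-V/def2-TZVP//B3LYP-D3(BJ)/def2-SVP in the gas phase came out 6.9 kcal/mol too high. It also has a -29.0 kcal/mol reaction energy in electronic energy between the minima at the two ends of the path at ωB97M-V/def2-TZVP//B3LYP-D3(BJ)/def2-SVP in the gas phase. There is also a -35.7 kcal/mol reaction energy in electronic energy between the minima at the two ends of the path at B3LYP-D3(BJ)/def2-SVP in the gas phase.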